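How much does the barrier of this step depend on the kind of calculation, and what do I allow for on a next step of its class?

Start with what sits at the reacting atoms in `C[C:1]#[CH:4].COC(=O)C[S:9][OH:5]>>COC(=O)C[S@:9](/[CH:4]=[CH:1]/C)=[O:5]`: C1 of the alkyne carries a methyl group, C4 carries a hydrogen, and the two atoms share a triple bond. As drawn, from left to right, this step is a syn addition of a sulfenic acid to an alkyne over five centres, giving the vinyl sulfoxide. The alkyne is propyne, `[CH:4]#[C:1]C`. The other molecule, `COC(=O)C[S:9][OH:5]`, is the sulfenic acid: S9 is bonded to O5 and to a methylene group, that methylene carries a methyl ester group, and O5 carries H5. Two bonds form, C4-S9 and C1-H5, and one breaks, O5-H5. In the product, `C/[CH:1]=[CH:4]/[S@:9](=[O:5])CC(=O)OC`, C1-C4 is drawn as a double bond, and so is O5-S9, which starts as a single bond. C4 now bears S9 and its own hydrogen, C1 bears the former H5 and the methyl group, and S9 bears O5 as the sulfoxide oxygen and is drawn as a stereocentre. The methyl group and S9 stand on opposite sides of the double bond as drawn.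

Gas phase, electronic energies, barriers from the separated molecules; the geometries come from B3LYP-D3(BJ)/def2-SVP. This step's barrier is 13.7 kcal/mol at B3LYP-D3(BJ)/def2-SVP and 14.9 kcal/mol at B3LYP-D3(BJ)/def2-TZVP: it moves by +1.2 kcal/mol. In its class 338 steps are computed alike, median move +1.7 kcal/mol; eight of ten of those steps lie between +1.2 kcal/mol and +2.8 kcal/mol: this step lies at the lower edge of that span. For a next step computed alike expect the barrier at B3LYP-D3(BJ)/def2-TZVP within 1.1 kcal/mol of its barrier at B3LYP-D3(BJ)/def2-SVP plus the class's median: it held in eight of ten or more of these steps. With no median added, this step's two barriers, 13.7 kcal/mol and 14.9 kcal/mol, are 1.2 kcal/mol apart; the class's median added gives a sum of 15.4 kcal/mol, 0.5 kcal/mol away: within the allowance. This step is one of the 338 steps counted.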